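The bonds to be made in `C[CH:4]=[C:9]=O.Fc1ccc([CH:7]=[O:2])cc1>>C[C@@H:4]1[C:9](=O)[O:2][C@@H:7]1c1ccc(F)cc1` are two: C4-C7 forms, and C9-O2 forms. No bond has to be broken outright: C4-C9 drops to a single bond, and C7-O2 drops to a single bond. One reactant is the ketene `C[CH:4]=[C:9]=O`. C4 carries a methyl group and one hydrogen and is doubly bonded to C9; C9 carries no hydrogen and has another double bond, to the oxygen that bears no label. The other reactant is the aldehyde `[O:2]=[CH:7]c1ccc(F)cc1`. C7 carries one hydrogen and a benzene ring with fluorine at the opposite ring position, and it is doubly bonded to O2. Each reactant thus brings one double bond to the step, C4-C9 from the ketene and C7-O2 from the aldehyde. The ends are joined crosswise, C4 to C7 and C9 to O2, so a ring closes. The product `C[C@@H:4]1[C:9](=O)[O:2][C@@H:7]1c1ccc(F)cc1` is a lactone with four ring atoms, running C4, C9, O2, C7 and back to C4. C9 is now the carbonyl carbon of the ring ester and keeps the oxygen it came with, O2 is the ring oxygen, C4 keeps its methyl group and C7 keeps the fluorophenyl group. C4 and C7 are both stereocentres as drawn, each with one hydrogen. No hydrogen changes its atom and no atom leaves, so the two reactants give a single product that holds every atom of both. How high is the barrier to this ring closure? No structure was relaxed in a solvent: each number there rests on single points at the gas-phase geometries and is set against the gas phase; energies are electronic, at B3LYP-D3(BJ)/def2-SVP, the barrier counted from the complex of the two partners; 0.5 kcal/mol or less counts as about the same. The calculation gives the ring closure a barrier of 23.8 kcal/mol in the gas phase. For acetonitrile, the conductor-like model lowers the barrier by 0.3 kcal/mol; SMD lowers it by 0.5 kcal/mol: both count as about the same as in the gas phase. For toluene, the conductor-like model lowers the barrier by 0.1 kcal/mol; SMD lowers it by 0.2 kcal/mol: both count as about the same as in the gas phase. In the conductor-like model the barrier comes out about the same in acetonitrile and in toluene: 0.2 kcal/mol apart. By charge is meant the IAO charge. The labelled atoms are C4 and C9 of the ketene and C7 and O2 of the aldehyde, and at them C4-C7 forms, C9-O2 forms, C4-C9 drops to a single bond and C7-O2 drops to a single bond. The labelled atoms bear 0.15 e less charge, whatever its sign, at the transition state than at the reactant end of the path. Take 100 steps computed alike whose labelled atoms bear over 0.10 e less charge, signs aside, at the transition state: acetonitrile in the conductor-like model lowers the barrier in 31 of them, leaves it about the same in 35 and raises it in 34; this step is among the 35 with about the same barrier; in SMD acetonitrile leaves this step's barrier about the same.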